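`O=[N+]([O-])c1ccc([C:8]2=[CH:6][C@@H:2]3O[C@H:1]2[CH:5]=[CH:4]3)cc1>>O=[N+]([O-])c1ccc([C:8]#[CH:6])cc1.o1[cH:2][cH:4][cH:5][cH:1]1`

`Fc1cc(F)cc([C:8]2=[CH:6][C@@H:2]3O[C@H:1]2[CH:5]=[CH:4]3)c1>>Fc1cc(F)cc([C:8]#[CH:6])c1.o1[cH:2][cH:4][cH:5][cH:1]1`

Each of the two reactions drawn here, read from left to right, is a retro-Diels-Alder loss of an alkyne from a 7-oxanorbornadiene to a furan.

Common to both reactions is the bicyclic core: a six-membered carbocycle spanned by one bridging oxygen atom. This oxygen joins the bridgehead carbons C1 and C2. Two further bridges link the same bridgeheads: C5 and C4, joined by a double bond, with C5 on C1 and C4 on C2; and C8 and C6, also joined by a double bond, with C8 on C1 and C6 on C2. C6 carries a hydrogen atom. In the 4-nitrophenyl member and the 3,5-difluorophenyl member alike, C2-C6 and C1-C8 break, and no new bond forms between separate atoms. C8-C6 rises to a triple bond, C2-C4 and C5-C1 each rise to a double bond, and C4-C5 drops to a single bond. The one group that differs is the aryl ring bonded directly to C8, an atom at one end of a breaking bond. In the 4-nitrophenyl member, a nitro group stands on the ring carbon para to C8. In the 3,5-difluorophenyl member, fluorine atoms stand on the two ring carbons meta to C8. The oxygen stays bonded to C1 and C2, and these atoms with C4 and C5 make up the furan `c1ccoc1`, a product of both reactions. The other product is a terminal alkyne with its aryl ring on C8: `C#Cc1ccc([N+](=O)[O-])cc1` from the 4-nitrophenyl member and `C#Cc1cc(F)cc(F)c1` from the 3,5-difluorophenyl member.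

The barriers are given at B3LYP-D3(BJ)/def2-SVP, in the gas phase, all of them; no structure is optimised anew for the other kind of energy: geometries and harmonic frequencies are those of B3LYP-D3(BJ)/def2-SVP; a barrier means, for both members, the height above the reactant at its lowest located minimum; two barriers that lie 1.0 kcal/mol or less apart count as too close to call; for the free energies every molecule counts as an ideal gas at 1 atm and 298.15 K.

In electronic energy the calculation gives 33.7 kcal/mol for the 4-nitrophenyl member and 35.0 kcal/mol for the 3,5-difluorophenyl member, a gap of 1.3 kcal/mol with the 4-nitrophenyl member as the lower.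

The 4-nitrophenyl member comes to a barrier of 29.7 kcal/mol in free energy, the 3,5-difluorophenyl member to one of 30.9 kcal/mol; between the two lies a gap of 1.2 kcal/mol, the 4-nitrophenyl member being the lower.

The change from electronic energy to free energy moves the 4-nitrophenyl member's barrier by -4.0 kcal/mol and the 3,5-difluorophenyl member's by -4.1 kcal/mol; taken as the 3,5-difluorophenyl member's barrier less the 4-nitrophenyl member's, the gap is +1.3 kcal/mol in electronic energy and +1.2 kcal/mol in free energy, a move of 0.1 kcal/mol.

For the 202 pairs counted in this class, which 157 reactions make up, the sizes of the moves have these medians: 3.7 kcal/mol for a barrier, 0.2 kcal/mol for a gap; for eight of ten gaps the move is 0.5 kcal/mol or less; 95 of the pairs have a gap that is called in electronic energy: in free energy the order is kept in 82 of these, turned round in none and too close to call in 13; this pair is one of those counted.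

As for a further pair of this class, the gap in free energy is estimated as the gap in electronic energy, plus or minus 0.5 kcal/mol in eight cases of ten; against a gap's 0.2 kcal/mol, a barrier's own median move is 3.7 kcal/mol: twice as much or more; these numbers are on the change of the kind of energy alone, not on how true the harmonic treatment is.

Here the gap moves by 0.1 kcal/mol, which is within the allowance of 0.5 kcal/mol; and the order stands: the lower barrier is the 4-nitrophenyl member's in electronic energy and in free energy.

How often such an estimate holds was counted on some computed cases of the class; for further cases it may hold less often.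

The electronic barriers are better taken from ωB97M-V/def2-TZVP, which on the same geometries gives 42.0 kcal/mol for the 4-nitrophenyl member and 41.5 kcal/mol for the 3,5-difluorophenyl member. By those values the two barriers are too close to rank. In free energy, by the same corrections as above, they become 38.0 kcal/mol for the 4-nitrophenyl member and 37.4 kcal/mol for the 3,5-difluorophenyl member, so there the two barriers are too close to rank.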